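`CC(C)[C:7]([O:4][CH2:2][CH:3]=[CH2:5])=[S:6]>>CC(C)[C:7](=[O:4])[S:6][CH2:5][CH:3]=[CH2:2]` is the isopropyl member and `c1coc([C:7]([O:4][CH2:2][CH:3]=[CH2:5])=[S:6])n1>>c1coc([C:7](=[O:4])[S:6][CH2:5][CH:3]=[CH2:2])n1` is the oxazol-2-yl member. Taken from left to right as drawn, the one reaction is a [3,3] rearrangement of an O-allylic thiono compound to the S-allylic thiolo compound, drawn as one step and so is the other.

The same six labelled atoms carry the bond changes in both reactions: S6, C7, O4, C2, C3 and C5. On the left-hand side of each stands the O-allylic thiono compound, whose allyl chain is attached to O4 through C2. On the right-hand side stands the S-allylic thiolo compound, whose allyl chain is attached to S6 through C5. The right-hand side has a new bond, S6-C5, which the left-hand side lacks, and the bond O4-C2 is gone. C7-O4 rises to a double bond, while S6-C7 drops to a single bond. In the allyl chain, C2-C3 rises to a double bond and C3-C5 drops to a single bond. The one group that is changed is the group on C7. The isopropyl member has an isopropyl group there, bonded through its central carbon. The oxazol-2-yl member has an oxazol-2-yl group, bonded through the ring carbon between the ring nitrogen and the ring oxygen. On both sides of each reaction, this group sits directly on C7, an atom whose bonds change.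

Two reaction energies within 1.0 kcal/mol of each other are too close to call; otherwise the more negative one is named as the lower; the structures of reactants and products were optimised once, in the gas phase, and both media use them; neither the kind of energy nor the level changes: each number is an electronic reaction energy at B3LYP-D3(BJ)/def2-SVP; either member's reaction energy is a difference between the reactant and the product, each at its lowest located minimum: right-hand side less left-hand side. The reaction energies in the gas phase are -12.3 kcal/mol (the isopropyl member) and -10.8 kcal/mol (the oxazol-2-yl member): a difference of 1.5 kcal/mol, and the isopropyl member lies lower. In a conductor-like polarizable continuum model of acetonitrile the isopropyl member shows a reaction energy of -12.3 kcal/mol, the oxazol-2-yl member one of -10.8 kcal/mol: the isopropyl member is lower in reaction energy by 1.5 kcal/mol. On paper, the oxazol-2-yl member's reaction forwards and the isopropyl member's backwards add up to an exchange, whose energy is the oxazol-2-yl member's reaction energy less the isopropyl member's. The isopropyl member's reaction energy shifts by 0.0 kcal/mol between the gas phase and the conductor-like model of acetonitrile; the oxazol-2-yl member's shifts by 0.0 kcal/mol: the difference stays at +1.5 kcal/mol, the same to the tenth. In this class, where 143 pairs of 121 reactions are counted, the median sizes are 0.4 kcal/mol for the shift of a reaction energy and 0.3 kcal/mol for the change of a difference; in eight pairs out of ten the change stays at 0.6 kcal/mol or less; ranking is possible in the gas phase for 64 pairs: in the conductor-like model of acetonitrile the ranking comes out the same in 52, opposite in none, too close to call in 12; that count includes this pair. Given a further pair from this class, take the difference as it stands in the gas phase and use that value in the conductor-like model of acetonitrile: eight pairs out of ten stay within 0.6 kcal/mol; the lower member stays the lower in 52 of 64 pairs that can be ranked; for a single reaction energy the median shift is 0.4 kcal/mol, above the difference's 0.3 kcal/mol yet under two times that; whether the continuum model is right in itself, these counts do not say. In this pair the difference is the same to the tenth at both settings, within the rule's 0.6 kcal/mol; the isopropyl member stays the lower member, in the gas phase and in the conductor-like model of acetonitrile.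

How often such an estimate holds was counted on some computed cases of the class; for further cases it may hold less often.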